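Bonds to make and break in `COC(OC)[C:4](=[CH2:6])[CH2:1][S@@:7](C)=[O:2]>>COC(OC)[C:4]([CH2:6][O:2][S:7]C)=[CH2:1]`: C6-O2 has to form and C1-S7 has to break. As drawn, from left to right, this step is a [2,3]-sigmatropic rearrangement of an allylic sulfoxide or selenoxide (the Mislow-Evans type).

Working through the reactant: it is open-chain, built on an allyl unit of three carbons. C6 is a methylene end, double-bonded to C4, and C4 is joined by a single bond to C1, the other methylene. C1 carries the sulfur. S7 has three partners as drawn: C1, a methyl group and O2, with S7-O2 drawn as a double bond, and S7 is drawn as a stereocentre. C4 is the middle carbon of the allyl unit, and its third substituent is a dimethyl acetal carbon, which bears one hydrogen and two methoxy groups. That acetal carbon stays attached to C4 on both sides of the arrow.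

Note to self: the oxygen that ends up on carbon is O2, the sulfoxide oxygen, and neither of the methoxy oxygens. It attaches at C6, the other end of the allyl unit from the carbon that loses sulfur.

Besides the one bond that forms and the one that breaks, three bonds change order: C4-C1 rises to a double bond, C6-C4 drops to a single bond, and S7-O2 drops to a single bond. At the saddle point the reacting atoms C1, C4, C6, O2 and S7 form a ring of five atoms.

The product is a sulfenate ester. New in it are the C6-O2 bond and the C4-C1 double bond. The stereocentre at S7 is gone as drawn. C1 is now the methylene end, and O2 bridges C6 and S7.

Counted from the reactant at its lowest located minimum: electronic energies, gas phase, geometries from B3LYP-D3(BJ)/def2-SVP throughout. The barrier of this step: 12.7 kcal/mol at B3LYP-D3(BJ)/def2-SVP; 19.1 kcal/mol at B3LYP-D3(BJ)/def2-TZVP; the move, +6.4 kcal/mol. Over 63 steps of the class, computed alike, that change has a median of +5.6 kcal/mol; its middle eight tenths run from +2.4 kcal/mol to +6.9 kcal/mol: this step lies inside that span. For a next step of this class computed alike: add the class's median to the barrier at B3LYP-D3(BJ)/def2-SVP and allow for 3.2 kcal/mol: in eight of ten or more of these steps the sum lay that near the barrier at B3LYP-D3(BJ)/def2-TZVP. This step's own sum, 18.3 kcal/mol, misses its barrier at B3LYP-D3(BJ)/def2-TZVP by 0.8 kcal/mol: within the allowance; taken as it is, the barrier at B3LYP-D3(BJ)/def2-SVP misses that at B3LYP-D3(BJ)/def2-TZVP by 6.4 kcal/mol; this step is itself among the 63 steps counted.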